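Start with what the forecaster could see, and what it could not. It had the drawn structures and the list of bonds that change, and it had no number of the calculation. Here is what it worked from: `[C@@H]1(n2c3c(nc2)c(ncn3)NCc2[c:3]([O:8][C:6](C)([CH:4]=[CH2:7])C)[cH:9][c:5](cc2)OC)[C@@H]([C@H](O)[C@@H](O1)CO)O>>C1=[C:5](OC)[C@H:9]([CH2:7][CH:4]=[C:6](C)C)[C:3](C(CNc2ncnc3n([C@H]4O[C@H]([C@H]([C@H]4O)O)CO)cnc32)=C1)=[O:8]`

The step is a Claisen shift of an allyl aryl ether.

What can you read off? In the reactant, O8 ties ring carbon C3 to C6, a carbon that bears two methyl groups and the vinyl group C4-C7. C9 is the ring carbon between C3 and C5, and C5 carries the methoxy group. Between the two sides, C7-C9 forms and C6-O8 breaks. In the product, C3 carries a carbonyl oxygen, C4 and C6 are joined by a double bond, and C4-C7 has become a single bond.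

So how high would the barrier be? The forecaster reasoned that giving up the intact benzene ring would be the main cost. It expected several features of this ether to ease that cost. The forecaster judged C6-O8 to be a weak bond at a tertiary carbon. Positive character at C6 should find support in an allyl-type fragment with a more substituted alkene. The forecaster argued that the methoxy group on C5 would enrich C9 and help the electron-poor allyl terminus bond there. The forecaster assumed no penalty for attack by the unhindered methylene C7. It concluded that these features would pull the barrier below that of the parent allyl phenyl ether.

And the saddle point? The forecaster expected the tertiary centre to stretch C6-O8 further than in the parent ether. It reasoned that the weak C6-O8 bond would let the allyl fragment loosen before the new bond tightened, and that this would leave C7-C9 long.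

Now to the calculation. Both geometries and energies were computed with OrbMol v2, a neural network potential. Gas-phase electronic energy is meant, measured from the path's first minimum.

How high is the saddle point? The computed step has a 34.0 kcal/mol barrier. The blind forecast of 30.0 kcal/mol for the barrier proved 4.0 kcal/mol too low. The step as a whole carries a reaction energy of 9.3 kcal/mol from one end of the path to the other. The barrier rests on one starting conformer.

What does the saddle point look like? For the bonds around the reacting atoms, bond orders are Wiberg's, taken from GFN2-xTB. At the ring, the transition state shows a bond order of 1.45 for O8-C3 at the saddle, a bond order of 1.18 for C3-C9 and a bond order of 1.23 for C9-C5. In the chain of C6, C4 and C7, the same structure has a bond order of 1.40 for C4-C6 and a bond order of 1.49 for C7-C4.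

Now the bond that breaks, C6-O8. The reactant has a C6-O8 distance of 1.46 Å in the path's first minimum. The saddle point shows a bond order of 0.25 for C6-O8 at the transition state and a C6-O8 distance of 2.15 Å at the saddle point. The guess of 2.35 Å for C6-O8 turned out 0.20 Å too long.

Which leaves the new bond, C7-C9. The product has C7-C9 measuring 1.57 Å in the path's last minimum. The saddle point shows a bond order of 0.34 for C7-C9 at the transition state and a C7-C9 distance of 2.18 Å in the transition structure. The guess of 2.45 Å for C7-C9 came out 0.27 Å too long. The potential approximates ωB97M-V in def2-TZVPD. The energy of the saddle point was lowered by three tenths of a kcal/mol, to match DFT on like steps.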